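What could a forecaster see here, and what could it not? It had the drawn reaction, `c1(-n2nnc(C(=O)c3ccc(cc3)C(C)C)c2)[c:4]([O-:1])cccc1C.C[CH2:3][Br:2]>>c1(nnn(c1)-c1[c:4]([O:1][CH2:3]C)cccc1C)C(=O)c1ccc(C(C)C)cc1.[Br-:2]`, and no computed energy or length. The change drawn is a halide displacement at carbon by an aryloxide.

The drawing settles a few things. O1 carries the negative charge and is bonded to C4 of a benzene ring. The ring carbon next to C4 bears a triazole ring, and that triazole bears a carbonyl group. In the bromoethane, C3 bears Br2 and a methyl group. O1-C3 forms and C3-Br2 breaks, which leaves bromide as the second product.

What the drawing cannot supply is how high the barrier stands or how long the two changing bonds are at the saddle point. The forecaster reasoned that the charge on O1 would spread into the ring. It thought the triazole would draw off more of that charge. O1 should then be much less reactive than a bare alkoxide. The methyl group on C3 should raise the barrier compared with a methyl halide. Losing some stabilising contacts between the two partners should add to it as well. The forecaster concluded on one value for the barrier. It pictured a nearly collinear transition state with a weak nucleophile attacking C3. C3-Br2 was expected to be stretched beyond its length in the reactant. O1-C3 was expected to stand well above its final length.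

How high does the barrier lie? The source of the energies and coordinates is OrbMol v2, a neural network potential. Gas-phase electronic energy is meant, measured from the complex of the two partners, unless noted. The calculation arrives at a 15.2 kcal/mol barrier. The blind forecast of 16.0 kcal/mol for the barrier ended up 0.8 kcal/mol too high. The path began from a single starting conformer.

What does the transition state look like? GFN2-xTB provided both the charges and the Wiberg bond orders. The three atoms at the reacting carbon appear with O1-C3-Br2 at 167° at the transition state. The bond from O1 to the ring shows a bond order of 1.34 for C4-O1 in the transition structure.

Does charge move between the two molecules? The substrate has given up charge at the transition state, and the bromoethane has taken up charge at the saddle point.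

Next, how far has the breaking bond stretched? The reactant has C3-Br2 measuring 1.98 Å at the reactant end of the path. The optimised saddle point shows a bond order of 0.53 for C3-Br2 at the saddle and a C3-Br2 distance of 2.44 Å at the saddle point. The guess of 2.35 Å for C3-Br2 lay 0.09 Å too short.

That leaves the forming bond. The product has an O1-C3 distance of 1.44 Å at the path's product end. The saddle point shows a bond order of 0.31 for O1-C3 in the transition state and an O1-C3 distance of 2.06 Å in the transition state. The guess of 2.02 Å for O1-C3 was 0.04 Å too short. The potential imitates ωB97M-V with def2-TZVPD.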